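`CC(C)[C:4]([O:5][CH2:8][CH:2]=[CH2:7])=[S:9]>>CC(C)[C:4](=[O:5])[S:9][CH2:7][CH:2]=[CH2:8]`

`COC[C:4]([O:5][CH2:8][CH:2]=[CH2:7])=[S:9]>>COC[C:4](=[O:5])[S:9][CH2:7][CH:2]=[CH2:8]`

The two reactions shown share their class: either one, taken from left to right as drawn, is a [3,3] rearrangement of an O-allylic thiono compound to the S-allylic thiolo compound, drawn as one step.

Both reactions are built on the same six labelled atoms: C4, O5, S9 and the allyl carbons C8, C2 and C7. On the left-hand side of the isopropyl member and of the methoxymethyl member, C4 is double-bonded to S9 and single-bonded to O5, and O5 carries the allyl chain through C8. Between the two sides, S9-C7 forms and O5-C8 breaks; C4-O5 rises to a double bond, S9-C4 drops to a single bond, C8-C2 rises to a double bond and C2-C7 drops to a single bond. The right-hand side has the allyl chain on S9 through C7, with C8 as its terminal methylene carbon, and O5 is bonded to C4 alone. The one group changed from one member to the other stands on C4, itself an atom whose bonds change, and it stands there on both sides. The isopropyl member has an isopropyl group, bonded through its central carbon; the methoxymethyl member has a methoxymethyl group, bonded through its methylene carbon.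

Reaction energies are ranked with their signs, the more negative being the lower, and not ranked at 1.0 kcal/mol or less apart; gas phase and electronic energy are common to the four reaction energies; a reaction energy is, for both members, the difference between the reactant and the product, each at its lowest located minimum, left-hand side subtracted from right-hand side; the structures of reactants and products were optimised once, at B3LYP-D3(BJ)/def2-SVP, and both levels use them.

At B3LYP/def2-SVP the reaction energy of the isopropyl member is -13.3 kcal/mol and that of the methoxymethyl member -11.3 kcal/mol: the isopropyl member is lower in reaction energy by 2.0 kcal/mol.

At B3LYP-D3(BJ)/def2-SVP the isopropyl member shows a reaction energy of -12.3 kcal/mol, the methoxymethyl member one of -12.4 kcal/mol; neither is named as the lower, since 0.1 kcal/mol is too close to call.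

The difference, the methoxymethyl member's reaction energy less the isopropyl member's, is what a formal exchange would cost or give: the methoxymethyl member's reaction forwards together with the isopropyl member's backwards.

Between B3LYP/def2-SVP and B3LYP-D3(BJ)/def2-SVP the shifts in reaction energy are +1.0 kcal/mol for the isopropyl member, -1.1 kcal/mol for the methoxymethyl member: the difference goes from +2.0 kcal/mol to -0.1 kcal/mol, a change of 2.1 kcal/mol.

For 143 pairs from 121 reactions of the class, 1.1 kcal/mol is the median size of a difference's change, 1.0 kcal/mol that of a reaction energy's shift; in eight pairs out of ten the change is 2.0 kcal/mol or less; a lower member is named at B3LYP/def2-SVP in 73 pairs; at B3LYP-D3(BJ)/def2-SVP that member stays lower in 40, gives way in 3, and the call is too close in 30; this pair was itself counted.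

Given a further pair from this class, take the difference at B3LYP-D3(BJ)/def2-SVP to be its value at B3LYP/def2-SVP: within 2.0 kcal/mol of that value eight times out of ten; in 40 of the 73 ranked pairs the lower member stays the same; in this class one reaction energy alone shifts no more than a difference changes: 1.0 kcal/mol against 1.1 kcal/mol in the median; what is measured is the change of level, not the error of either level.

This pair's own difference changes by 2.1 kcal/mol between the two settings, outside the rule's 2.0 kcal/mol; at B3LYP/def2-SVP the lower reaction energy belongs to the isopropyl member; at B3LYP-D3(BJ)/def2-SVP the call is too close.

How often such an estimate holds was counted on some computed cases of the class; for further cases it may hold less often.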